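Which bonds change in the step `CO[C@@H:5]1[C:8](=O)[CH:3]=[C:9]1c1ccccc1F>>CO/[CH:5]=[C:9](\c1ccccc1F)[CH:3]=[C:8]=O`, and between which labelled atoms?

In the reactant `CO[C@@H:5]1[C:8](=O)[CH:3]=[C:9]1c1ccccc1F`, a methoxy group and one hydrogen sit on C5, a stereocentre as drawn, and an ortho-fluorophenyl group sits on its neighbour C9. The carbonyl oxygen sits on C8, the other neighbour of C5, and one hydrogen sits on C3, which lies between C8 and C9. These four carbons make up a four-membered ring, with a double bond between C3 and C9.

The step drawn here, read from left to right, is an electrocyclic ring opening of a cyclobutenone to a vinylketene.

The product is `CO/[CH:5]=[C:9](/[CH:3]=[C:8]=O)c1ccccc1F`, an open carbon chain that runs from C5 through C9 and C3 to C8. C8-C5 breaks, and the ring opens at that bond. No new bond joins atoms that were apart in the reactant. C9-C5 rises to a double bond, and C8-C3 rises to a double bond. C3-C9 drops to a single bond. As a doubly bonded carbon, C5 is no stereocentre in the product, and the drawing places the methoxy group and the ortho-fluorophenyl group on the same side of C9-C5. C8, bonded to C3 and to oxygen by double bonds, is the ketene carbon.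

Only the level of the energy changes: the geometries are those of B3LYP-D3(BJ)/def2-SVP; each reaction energy is taken between the reactant and the product, each at its lowest located minimum; the comparison is of electronic energies in the gas phase. This step's reaction energy reads 1.1 kcal/mol at M06-2X/def2-TZVP and 3.1 kcal/mol at ωB97M-V/def2-TZVP; the shift is +2.0 kcal/mol. In this class, with 919 steps counted, the same change of level shifts the reaction energy by +2.5 kcal/mol in the median, by +2.0 kcal/mol to +3.1 kcal/mol in eight of ten; this step is among those counted and lies at the lower end of that span. On a further step of the class, its reaction energy at M06-2X/def2-TZVP plus 2.5 kcal/mol stands for the one at ωB97M-V/def2-TZVP, with a margin of 0.6 kcal/mol, that span's farthest reach from its median; such a margin covers the move from one level to the other and says nothing of the error left at the second. Applied to this step, the rule turns 1.1 kcal/mol into 3.6 kcal/mol (plus 2.5 kcal/mol), against 3.1 kcal/mol at ωB97M-V/def2-TZVP, 0.5 kcal/mol away, inside the margin.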